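How high is the barrier for this step, and how long are the two changing bonds at its transition state?

Let us take it slowly, beginning in the forecaster's seat. The forecaster could see the structures, the bonds that change, the level of theory, the medium and the question, and it could see no number from the calculation. The reaction as drawn: `[cH:4]1[c:2](c(C#N)c[c:10]([cH:9]1)-c1ncc(C(O)=O)cn1)[O:7][C:8](C)([CH:6]=[CH2:3])C>>C(C1=C[C:10](c2ncc(C(=O)O)cn2)=[CH:9][C@H:4]([CH2:3][CH:6]=[C:8](C)C)[C:2]1=[O:7])#N`.

As drawn, the step is a Claisen shift of an allyl aryl ether.

Read the drawing with care. In the reactant, O7 joins the ring carbon C2 to C8, and C8 carries two methyl groups and the vinyl group made of C6 and C3. C4 bears a hydrogen, the cyano group sits on the other ring carbon next to C2, and C10 carries a pyrimidine ring with a carboxylic acid. Between the two sides, C3-C4 forms and C8-O7 breaks. In the product, O7 and C2 are doubly bonded, as are C6 and C8, and C3 and C6 are singly bonded.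

The forecaster reasoned that losing the intact ring in the cyclohexadienone product would weigh heavily on the barrier. It expected the two methyl groups to weaken the carbon-oxygen bond and to stabilise positive and radical character on the allyl fragment. The forecaster concluded that C8-O7 should be stretched further than in a simple allyl ether and that the barrier should come down. The forecaster judged C4 reluctant to bond until the ring had been substantially disrupted, so it expected the forming bond to remain long. The forecaster reasoned that the cyano group and the pyrimidine acid would pull density from the ring. Easier cleavage and a poorer nucleophile at C4 should then largely cancel, with perhaps a small net lowering of the barrier.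

Now to the calculation.

The source of energies and coordinates is OrbMol v2 (a neural network potential).

For what comes next, barriers start from the reactant-side minimum, as gas-phase electronic energy.

The height of the step is the place to begin. The calculated step has a barrier that comes to 32.2 kcal/mol. A single starting conformer underlies the barrier.

The blind forecast of 31.0 kcal/mol for the barrier proved 1.2 kcal/mol too low.

Beside that barrier stands a reaction energy that comes to 10.9 kcal/mol between the two end minima.

Next come the bonds, and a word on how they are described: the Wiberg bond orders stem from GFN2-xTB. Around O7, the saddle point shows a bond order of 1.52 for O7-C2 in the transition structure and a bond order of 1.17 for C2-C4. In the allyl fragment it shows a bond order of 1.41 for C6-C8 and a bond order of 1.49 for C3-C6. Within the ring it shows a bond order of 1.33 for C4-C9 and a bond order of 1.46 for C9-C10. The two reacting bonds show a bond order of 0.31 for C3-C4 and a bond order of 0.20 for C8-O7.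

Turning to the lengths, the carbon-oxygen bond comes up here. The reactant has C8-O7 measuring 1.47 Å at the path's reactant end, and the saddle point has C8-O7 of length 2.22 Å in the transition state.

The forecast of 2.35 Å for C8-O7 ended up 0.13 Å too long.

The new carbon-carbon bond remains. The product shows a C3-C4 separation of 1.57 Å in the path's last minimum, and the saddle point shows a C3-C4 separation of 2.21 Å in the transition structure.

The guess of 2.42 Å for C3-C4 lay 0.21 Å too long. The potential was fitted to ωB97M-V/def2-TZVPD. The energy of the saddle point was lowered by three tenths of a kcal/mol, to agree with DFT on related steps.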